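`C[C:2]#[N+:5][O-:6].C[C:1]1=[CH:9]CCCC1=O`

Question: from the drawn structures of the two reactants alone, how high is the barrier of this ring closure, how long are the two new bonds at the saddle point, and where on the path does that saddle point lie?

The forecaster thought of a ring formation in which nothing is cut outright. It reasoned that the three-atom unit would add across the ring double bond of the other molecule in one act. The forecaster argued that the carbonyl group would pull density out of that double bond, and it reasoned that this should make the addition cheaper than with a plain alkene. Against this, the forecaster reasoned that C1 would become a quaternary carbon in the product, since it carries both a methyl group and the carbonyl carbon. It expected the approach to such a carbon to be costly, so the new bond there should stay stretched at the saddle point. C9 was thought to be open to the oxygen end, since it bears only hydrogen and a ring methylene group. The forecaster judged C9 to be the electrophilic end of the double bond, so the bond to oxygen should be the shorter of the two. Both distances were expected to be those of ordinary partial bonds in additions of this type. For the barrier, the forecaster assumed that such additions would be facile. It reasoned that three substituents on the double bond and the loss of conjugation with the carbonyl group would push the cost up again. The forecaster concluded that the saddle point would be central, since both new bonds should still be long and partial there.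

Now the structures with their labels. The whole step is `C[C:2]#[N+:5][O-:6].C[C:1]1=[CH:9]CCCC1=O>>C[C:2]1=[N:5][O:6][C@H:9]2CCCC(=O)[C@@:1]12C`, and partner A is `C[C:2]#[N+:5][O-:6]`, which bears C2, N5 and O6, and partner B is `C[C:1]1=[CH:9]CCCC1=O`, which bears C1 and C9. As drawn, C2-C1 forms and O6-C9 forms. C2-N5 drops to a double bond, and C1-C9 drops to a single bond. The product `C[C:2]1=[N:5][O:6][C@H:9]2CCCC(=O)[C@@:1]12C` holds a new five-membered ring fused to the six-membered ring of the ketone. The methyl group on C1 and the carbonyl carbon both stay on C1, which has four carbon neighbours in the product. At the transition state the reacting atoms C2, N5, O6, C9 and C1 form a ring of five atoms.

The geometry comes before any energy. On the carbon side, the optimised saddle point has a C2-C1 distance of 2.24 Å at the transition state. The forecast of 2.30 Å for C2-C1 is 0.06 Å longer than the calculated value and counts as a hit. On the oxygen side, the same structure has an O6-C9 distance of 2.15 Å. For this second contact, the forecast of 2.20 Å for O6-C9 is 0.05 Å longer than the calculated value and counts as a hit. For scale, the finished ring shows a C2-C1 distance of 1.53 Å at the product end of the path and an O6-C9 distance of 1.45 Å.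

The next question is what it costs to reach this geometry. On the convention of the energies: barriers are counted from the complex of the two partners; unless something else is named they are given in electronic energy, in the gas phase, at ωB97X-D/def2-TZVP//B3LYP-D3(BJ)/def2-SVP. The climb from there to the saddle point comes out as a 20.9 kcal/mol barrier in electronic energy above the complex of the two partners at ωB97X-D/def2-TZVP//B3LYP-D3(BJ)/def2-SVP in the gas phase. The blind forecast of 15.0 kcal/mol for the barrier in electronic energy above the complex of the two partners at ωB97X-D/def2-TZVP//B3LYP-D3(BJ)/def2-SVP in the gas phase lies 5.9 kcal/mol under the calculated value. Beyond the saddle point, the computed path ends with a reaction energy in electronic energy between the minima at the two ends of the path at ωB97X-D/def2-TZVP//B3LYP-D3(BJ)/def2-SVP in the gas phase that comes to -32.0 kcal/mol.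

What remains is how far the bonding has changed at the saddle point. A word on the measures used: the charges are IAO charges and the bond orders are of Wiberg's kind, in the IAO basis, at B3LYP-D3(BJ)/def2-SVP. For the two new bonds, the bond order of C2-C1 at the transition state, 0.27, and that of O6-C9, 0.29, are about the same. Among the bonds of the reactants, the analysis assigns a C2-N5 bond order of 2.12 at the transition state, a C1-C9 bond order of 1.47 and an N5-O6 bond order of 1.35. Set against the whole change of each new bond, C2-C1 stands at 29% of its change in bond order, and O6-C9 stands at 32% of its change in bond order. As to the place of the saddle point on the path, the blind forecast that the transition state would be central does not hold: the saddle point is early.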